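Which bonds, by their atom labels, have to be made and broken in `[CH4:5].[H]/[N:8]=[CH:3]/[C:9](O)=[C:2]=C>>C=[C:2](/[C:9](O)=[CH:3]\[NH2:8])[CH3:5]`?

The class of this step gathers steps that start from two molecules, drawn from a public data set and recomputed at one level, in each of which, as here, a carbon-carbon bond forms, a hydrogen-nitrogen bond forms, a carbon-hydrogen bond breaks, a carbon-carbon single bond becomes a double bond, a carbon-carbon double bond becomes a single bond and a carbon-nitrogen double bond becomes a single bond. For the class it counts which bonds change and which of them share an atom, nothing else in the molecules; no member has more than 9 non-hydrogen atoms.

What are the two molecules? The first is methane, and its carbon C5 carries H5 among four hydrogens. The second is an open chain that joins an imine to an allene. N8 bears one hydrogen and is doubly bonded to C3. C3 bears one hydrogen and is singly bonded to C9. C9 bears a hydroxyl group and is doubly bonded to C2, and C2 is doubly bonded to a methylene end.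

Which labelled bonds change? C5-H5 breaks, C5-C2 forms and N8-H5 forms: methane hands its carbon to C2 and its hydrogen to N8. Along the chain, N8-C3 drops to a single bond, C9-C3 rises to a double bond and C9-C2 drops to a single bond.

Which atoms take part at the saddle point? There C5, H5, N8, C3, C9 and C2 form a ring of six atoms.

What is new in the product? C2 bears a methyl group, and N8 bears two hydrogens.

Both barriers count from the separated molecules, at B3LYP-D3(BJ)/def2-SVP in the gas phase, with geometries and harmonic frequencies of that level; in this class two molecules meet at the saddle point. Zero-point energy is what a molecule's vibrations keep at absolute zero; a barrier takes in its change from starting point to saddle point. This step's barrier is 53.8 kcal/mol in electronic energy and 51.9 kcal/mol with zero-point energy: a correction of -1.9 kcal/mol. Counted over 48 of the class's steps, the correction has a median of -1.2 kcal/mol; the middle four fifths reach from -2.0 kcal/mol to -0.3 kcal/mol; the step told here lies inside that range. For a further step of the class: its electronic barrier less 1.2 kcal/mol, margin 0.9 kcal/mol: enough in at least four of five counted steps. For this step the median correction gives 52.6 kcal/mol, the computed barrier 51.9 kcal/mol: a gap of 0.7 kcal/mol, inside the margin.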